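Methyl groups sit on both reacting carbons and on the reacting boron of this step: `C[C:3]#[C:7]C.C[B:6](Br)[Br:8]>>C/[C:3](=[C:7](\C)[Br:8])[B:6](C)Br`. The step drawn here, read from left to right, is a haloboration of an alkyne, boron and the halogen adding to one side over four centres. The alkyne, `C[C:3]#[C:7]C`, has C3 and C7 joined by the triple bond, each bearing a methyl group. The borane is dibromo(methyl)borane, `C[B:6](Br)[Br:8]`, with B6 bearing a methyl group, Br8 and another bromine atom. C3-B6 forms and C7-Br8 forms. B6-Br8 breaks, with Br8 passing from boron to C7. C3-C7 drops to a double bond. In the product, `C[B:6](Br)/[C:3](C)=[C:7](/C)[Br:8]`, C3 bears a methyl group and the boron, and C7 bears a methyl group and Br8. B6 and Br8 stand cis across the double bond, and the two methyl groups stand cis as well.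

The barriers told here are electronic energies, all at B3LYP-D3(BJ)/def2-SVP; nothing was optimised in a solvent model: the gas-phase geometries are kept, and the energy in such a model is computed on them as they are; barriers are heights above the separated molecules. This step has a barrier of 6.1 kcal/mol in the gas phase and one of 2.0 kcal/mol in a conductor-like polarizable continuum model of acetonitrile: the change of medium shifts the barrier by -4.1 kcal/mol. Across the 56 steps counted in this class, a median shift of -3.3 kcal/mol is found, and a span of -5.6 kcal/mol to -1.0 kcal/mol for eight of ten; this step is one of the counted; it lies within that span. When a further step of the class is taken up, its barrier in the gas phase less 3.3 kcal/mol stands for the one in the conductor-like model of acetonitrile, in most cases within 2.3 kcal/mol, the farthest that the span runs from its median; the margin is on the shift alone, not on how true the continuum model is; the margin of this class is larger than half of its median shift (2.3 kcal/mol against 3.3 kcal/mol): in eight of ten counted steps the barrier shifts the same way, by -5.6 kcal/mol at one end and -1.0 kcal/mol at the other. This step's barrier by the rule is 6.1 kcal/mol less 3.3 kcal/mol, which is 2.8 kcal/mol; computed in the conductor-like model of acetonitrile, the barrier is 2.0 kcal/mol; the two lie 0.8 kcal/mol apart, inside the margin; the barrier in the gas phase, left as it is, lies 4.1 kcal/mol from the value computed in the conductor-like model of acetonitrile.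

How often such an estimate holds was counted on some computed cases of the class; for further cases it may hold less often.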